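The bonds to be made and broken in `O=[C:2]([N:5]=[N+:8]=[N-:7])[c:3]1cccc(C2CCCC2)c1>>[N:7]#[N:8].O=[C:2]=[N:5][c:3]1cccc(C2CCCC2)c1`, read off the labels, are these: C3-N5 forms, C3-C2 breaks and N5-N8 breaks. On the left, the ring carbon C3 is bonded to the carbonyl carbon C2, and C2 carries the chain of nitrogens N5, N8 and N7, with a formal positive charge on N8 and a formal negative charge on N7. On the right, C3 is bonded to N5, N5 is bonded to C2, and C2 still holds its oxygen, while N7 and N8 stand apart as `[N:7]#[N:8]`. As drawn, C2-N5 rises to a double bond and N8-N7 rises to a triple bond. The cyclopentyl group on the benzene ring is the same on both sides. The step drawn here, read from left to right, is a Curtius rearrangement. How high is the saddle point between these two sides? How much energy lies between the two sides themselves? And how far do those numbers differ from one level of theory to another? The saddle point and the minima on both sides were optimised at B3LYP-D3(BJ)/def2-SVP in the gas phase, and each further level named below is a single point on those structures. Barriers are counted from the reactant at its lowest located minimum; unless something else is named they are given in electronic energy, in the gas phase, at B3LYP-D3(BJ)/def2-SVP. For the climb to the saddle point, the calculation finds a barrier in electronic energy above the reactant at its lowest located minimum at B3LYP-D3(BJ)/def2-SVP in the gas phase that comes to 41.0 kcal/mol. The step as a whole carries a reaction energy in electronic energy between the separate, relaxed molecules of the two sides at B3LYP-D3(BJ)/def2-SVP in the gas phase that comes to -43.8 kcal/mol. Two further levels now take up the same structures. The level with the other basis set comes first, and its single point gives a barrier in electronic energy above the reactant at its lowest located minimum at PBE0-D3(BJ)/def2-TZVP//B3LYP-D3(BJ)/def2-SVP in the gas phase that comes to 39.2 kcal/mol. Going from B3LYP-D3(BJ)/def2-SVP to PBE0-D3(BJ)/def2-TZVP//B3LYP-D3(BJ)/def2-SVP, in electronic energy in the gas phase, lowers the barrier, counted from the reactant at its lowest located minimum, by 1.8 kcal/mol. For the step as a whole, the same structures yield a reaction energy in electronic energy between the separate, relaxed molecules of the two sides at PBE0-D3(BJ)/def2-TZVP//B3LYP-D3(BJ)/def2-SVP in the gas phase that comes to -43.6 kcal/mol. The level that keeps the basis set of the optimisation comes next, with a barrier in electronic energy above the reactant at its lowest located minimum at ωB97X-D/def2-SVP//B3LYP-D3(BJ)/def2-SVP in the gas phase that comes to 43.3 kcal/mol. Going from B3LYP-D3(BJ)/def2-SVP to ωB97X-D/def2-SVP//B3LYP-D3(BJ)/def2-SVP, in electronic energy in the gas phase, raises the barrier, counted from the reactant at its lowest located minimum, by 2.3 kcal/mol. The two sides of the step then stand apart by a reaction energy in electronic energy between the separate, relaxed molecules of the two sides at ωB97X-D/def2-SVP//B3LYP-D3(BJ)/def2-SVP in the gas phase that comes to -46.3 kcal/mol. Outside that comparison, ωB97M-V/def2-TZVP, which benchmarks usually find more accurate, gives this step a barrier of 31.7 kcal/mol and a reaction energy of -52.9 kcal/mol on the same geometries.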